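I start with the ring of atoms where the bonds change, in the reaction `CS[C:7]([O:8][CH2:6][C:3](OC(F)(F)F)=[CH2:2])=[S:4]>>CS[C:7](=[O:8])[S:4][CH2:2][C:3](OC(F)(F)F)=[CH2:6]`. Six atoms make it up: S4, C7, O8, C6, C3 and C2. C3 carries the trifluoromethoxy group and C7 carries the methylthio group, and both groups stay outside the ring. I walk round it bond by bond. S4-C2 forms. O8-C6 breaks. C7-O8 rises to a double bond. S4-C7 drops to a single bond. C6-C3 rises to a double bond. C3-C2 drops to a single bond.

The step drawn here, read from left to right, is a concerted [3,3] rearrangement of an O-allylic thiono compound to the S-allylic thiolo compound. At the saddle point the reacting atoms form a boat. That settles what moves.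

Now the open questions. How high is this saddle point? When I say the barrier, which number do I mean? Does each new kind of energy move that number, and in which direction?

I fix my convention now. Read every energy as electronic energy at ωB97M-V/def2-TZVP on geometries from B3LYP-D3(BJ)/def2-SVP in the gas phase unless the sentence names something else, and every barrier as measured from the reactant at its lowest located minimum.

I begin with the bare electronic energy. For this step the calculation gives a barrier above the reactant at its lowest located minimum, in electronic energy at ωB97M-V/def2-TZVP//B3LYP-D3(BJ)/def2-SVP in the gas phase that comes to 33.7 kcal/mol. Zero-point energy is my next stop. For the climb I now write a barrier above the reactant at its lowest located minimum, in electronic energy with zero-point energy at ωB97M-V/def2-TZVP//B3LYP-D3(BJ)/def2-SVP in the gas phase that comes to 32.0 kcal/mol. Next I note a barrier above the reactant at its lowest located minimum, in enthalpy at ωB97M-V/def2-TZVP//B3LYP-D3(BJ)/def2-SVP in the gas phase that comes to 31.8 kcal/mol. I move on to free energy, with every mode treated as harmonic. Here I have a barrier above the reactant at its lowest located minimum, in free energy (harmonic, 1 atm) at ωB97M-V/def2-TZVP//B3LYP-D3(BJ)/def2-SVP in the gas phase that comes to 32.6 kcal/mol. Then I change how the low modes are handled. That choice brings a barrier above the reactant at its lowest located minimum, in free energy (low modes after Grimme, 1 atm) at ωB97M-V/def2-TZVP//B3LYP-D3(BJ)/def2-SVP in the gas phase that comes to 32.4 kcal/mol.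

The standard state remains. The standard state of a free energy for dissolved species is the fixed reference concentration to which that free energy refers. I switch to it and arrive at a barrier above the reactant at its lowest located minimum, in free energy (low modes after Grimme, 1 M) at ωB97M-V/def2-TZVP//B3LYP-D3(BJ)/def2-SVP in the gas phase that comes to 32.4 kcal/mol.

That is my final barrier. Where does the step lead? It ends in a -12.4 kcal/mol reaction energy between the minima at the two ends of the path, in electronic energy at ωB97M-V/def2-TZVP//B3LYP-D3(BJ)/def2-SVP in the gas phase. The path also carries a -10.8 kcal/mol reaction energy between the minima at the two ends of the path, in electronic energy at B3LYP-D3(BJ)/def2-SVP in the gas phase.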